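`C[C@:5](O)([O:3]O)[CH:7]=[O:4]`

Four atoms make the ring where everything happens: C5, O3, C7, O4. I start from `C[C@:5](O)([O:3]O)[CH:7]=[O:4]`. C5 carries a methyl group, a hydroxyl group, the hydroperoxy group through O3, and the aldehyde carbon C7. O4 is the aldehyde oxygen on C7.

Now the product, `C[C@@:5]1(O)[O:4][C@H:7]1[O:3]O`. The hydroperoxy group sits on C7. O4 bridges C5 and C7. I go through the bonds one by one. C5-O3 breaks. C7-O3 forms. C5-O4 forms. C7-O4 drops to a single bond. C5 and C7 stay joined throughout, so the product holds a ring of three atoms: C5, O4, C7. At the saddle point the reacting atoms form a ring of four atoms. That is the step: the hydroperoxy group moves from one carbon to its neighbour while the aldehyde oxygen closes onto the carbon left vacant.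

Next I need energies, and a convention for them. I fix it now: barriers are counted from the minimum at the reactant end of the path; unless something else is named they are given in electronic energy, in the gas phase, at B3LYP-D3(BJ)/def2-SVP. The saddle point and the minima on both sides were optimised there, and every other level is a single point on those geometries.

My questions are these. How high is the barrier at the geometry's own level? What does each other level give for the same saddle point? How much does the reaction energy move? What does the dispersion term do?

I take the barriers in a row, and the calculation gives them as follows: on the geometries optimised at B3LYP-D3(BJ)/def2-SVP, the saddle point's and those of the minima on both sides, the barrier in electronic energy above the minimum at the reactant end of the path in the gas phase comes to 50.8 kcal/mol at B3LYP/def2-SVP, 55.5 kcal/mol at M06-2X/def2-TZVP, 52.6 kcal/mol at ωB97M-V/def2-TZVP and 51.4 kcal/mol at B3LYP-D3(BJ)/def2-SVP.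

Now the reaction energies, same order of levels. The calculation gives a reaction energy of 18.0 kcal/mol in electronic energy between the minima at the two ends of the path at B3LYP/def2-SVP//B3LYP-D3(BJ)/def2-SVP in the gas phase. Then comes a reaction energy of 16.0 kcal/mol in electronic energy between the minima at the two ends of the path at M06-2X/def2-TZVP//B3LYP-D3(BJ)/def2-SVP in the gas phase. Then a reaction energy of 17.4 kcal/mol in electronic energy between the minima at the two ends of the path at ωB97M-V/def2-TZVP//B3LYP-D3(BJ)/def2-SVP in the gas phase. The geometry's own level yields a reaction energy of 19.1 kcal/mol in electronic energy between the minima at the two ends of the path at B3LYP-D3(BJ)/def2-SVP in the gas phase.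

Now the shifts of the barrier. The dispersion term is my starting point: at B3LYP-D3(BJ)/def2-SVP, in electronic energy, the D3(BJ) dispersion term moves the barrier, counted from the minimum at the reactant end of the path, by 0.5 kcal/mol, which counts as about the same. Next functional: going from B3LYP-D3(BJ)/def2-SVP to M06-2X/def2-TZVP//B3LYP-D3(BJ)/def2-SVP, in electronic energy in the gas phase, raises the barrier, counted from the minimum at the reactant end of the path, by 4.1 kcal/mol. And the remaining one: going from B3LYP-D3(BJ)/def2-SVP to ωB97M-V/def2-TZVP//B3LYP-D3(BJ)/def2-SVP, in electronic energy in the gas phase, raises the barrier, counted from the minimum at the reactant end of the path, by 1.3 kcal/mol.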